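In `CCC/[CH:2]=[CH:4]/[CH2:6][SiH2:3]C>>CCC[C@@H:2]([CH:4]=[CH2:6])[SiH2:3]C`, Si3-C2 forms and Si3-C6 breaks. The step drawn here, read from left to right, is a 1,3-silyl shift of an allylsilane. The reactant is an open-chain silane: the silicon atom Si3 carries two hydrogens and a methyl group, and its fourth bond goes to the methylene carbon C6. C6 is joined to C4, and C4 is double-bonded to C2, which carries one hydrogen and a propyl group. The propyl group and C6 stand trans across that double bond. The product is an open-chain isomer in which C2 carries four different groups: hydrogen, the propyl group, Si3 and C4. C2 is a stereocentre, drawn with one defined configuration. C4 carries one hydrogen and is double-bonded to C6, a terminal methylene carbon. Si3 passes from C6 to C2. C6-C4 rises to a double bond, and C4-C2 drops to a single bond. The geometries come from B3LYP-D3(BJ)/def2-SVP and stay the same at both levels; each reaction energy is taken between the reactant and the product, each at its lowest located minimum; all energies are electronic energies in the gas phase. From B3LYP/def2-SVP to B3LYP-D3(BJ)/def2-SVP this step's reaction energy goes from 5.1 kcal/mol to 3.7 kcal/mol: a shift of -1.4 kcal/mol. Among the 227 steps counted for this class, the median shift is -2.0 kcal/mol, with eight of ten between -2.8 kcal/mol and -0.7 kcal/mol; this step, one of those counted, lies inside that span. On a further step of the class, take 2.0 kcal/mol off the value at B3LYP/def2-SVP, and the result estimates its reaction energy at B3LYP-D3(BJ)/def2-SVP; the margin is 1.3 kcal/mol, that span's farthest reach from its median; it is the shift's spread that the margin measures: how near either level comes to the true value is another matter. This step by the rule: 5.1 kcal/mol less 2.0 kcal/mol comes to 3.1 kcal/mol, where B3LYP-D3(BJ)/def2-SVP gives 3.7 kcal/mol; the difference, 0.6 kcal/mol, is inside the margin.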